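Question: for the reaction `O[CH2:11][C:9]#[N:4].C/[CH:6]=[N:10]/[H]>>O[CH:11]=[C:9]=[NH:4].C[C:6]#[N:10].[H][H]`, what did a forecaster who saw only the structures expect of the saddle point and the barrier, and what does the calculation give?

The forecaster pictured a cyclic exchange in which three hydrogens would move at once across two molecules. It reasoned that the ring closed by the reacting atoms should ease the elimination, but that the demand on three hydrogens would keep the barrier up. The forecaster argued that the hydroxyl group could support the carbon giving up its hydrogen, and it thought that the methyl group would do little. The forecaster judged that the cost of making the products would push the transition state toward them, while it reasoned that the cyclic character would pull it back, and the guess was central. For the new bond of dihydrogen the forecaster expected a largely formed bond. The N-H bond of the imine was expected to be clearly stretched beyond its normal length.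

The structures as drawn give the bookkeeping. The reactants are `O[CH2:11][C:9]#[N:4]` and `C/[CH:6]=[N:10]/[H]`; the products are `O[CH:11]=[C:9]=[NH:4]`, `C[C:6]#[N:10]` and `[H][H]`. C11-H11 breaks, C6-H6 breaks, and N10-H10 breaks. H11-H6 forms, and N4-H10 forms. The reacting atoms make a ring of eight atoms at the transition state.

The energies are electronic energies at B3LYP-D3/TZVP in the gas phase, each side as the set optimised it, each molecule on its own: the energies and the saddle point come from the RGD1 data set, which assigned the saddle point to this reaction with a trained classifier and reports no path followed from it at a DFT level. Ours are the bond orders (Wiberg, IAO basis) and the IAO charges, at B3LYP-D3(BJ)/def2-SVP on the set's geometries.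

The geometry of the saddle point comes with lengths of 0.92 Å for H11-H6 and 1.55 Å for N4-H10 and 1.58 Å for C11-H11 and 1.11 Å for N10-H10 and 1.98 Å for C6-H6 at the transition state. On the two carbon-hydrogen bonds: C6-H6 has made 84% of its change in bond order, and C11-H11 has made 63% of its change in bond order. On the dihydrogen bond: H11-H6 has made 59% of its change in bond order. The transfer of H10 between the two nitrogens is described by two shares: N10-H10 has made 31% of its change in bond order, and N4-H10 has made 24% of its change in bond order. Setting the two bonds of the imine side by side: the bond order of C6-H6 at the transition state, 0.14, is smaller than that of N10-H10, 0.64. The two hydrogens that pair carry -0.21 e on H6 at the transition state and 0.08 e on H11. For the heavy-atom frame the calculation gives a bond order of 2.58 for C6-N10, a bond order of 2.52 for C9-N4 and a bond order of 1.26 for C11-C9. Over the five bonds to hydrogen: on average the several forming and breaking bonds stand at 52% of their change in bond order.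

Now the energies. The calculation gives an 82.7 kcal/mol barrier above the separate reactants. Between the two sides it gives a 37.5 kcal/mol reaction energy. For the back reaction it gives a reverse barrier above the separate products that comes to 45.2 kcal/mol.

The verdicts, item by item. On the position of the transition state: the blind forecast that the transition state would be central holds: the transition state is central. On the dihydrogen distance: the blind forecast of 1.00 Å for H11-H6 at the transition state is 0.08 Å longer than the calculated value and counts as a hit. On the N-H bond of the imine: the forecast of 1.30 Å for N10-H10 is 0.19 Å longer than the calculated value. On the barrier: the blind forecast of 58.0 kcal/mol for the barrier lies 24.7 kcal/mol under the calculated value.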